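`O=[C:6]=[CH:2]Cl.C[Si](C)(C)CC[CH:8]=[O:5]>>C[Si](C)(C)CC[C@H:8]1[C@H:2](Cl)[C:6](=O)[O:5]1`

`O=[C:6]=[CH:2]F.C[Si](C)(C)CC[CH:8]=[O:5]>>C[Si](C)(C)CC[C@H:8]1[C@H:2](F)[C:6](=O)[O:5]1`

The pair shown is made of two reactions of a single class: from left to right as drawn, a [2+2] cycloaddition of a ketene with a carbonyl compound to a beta-lactone each time.

One group is exchanged between the two reactions: the chloro member has a chlorine atom on C2, and the fluoro member has a fluorine atom there. The left-hand side of the chloro member holds chloroketene and an aldehyde with a trimethylsilyl group at the end of its chain; the left-hand side of the fluoro member holds fluoroketene and that aldehyde. The right-hand side of each member is one molecule, a beta-lactone with a four-membered ring. Two bonds form in each reaction: C2-C8 joins the halogen-bearing ketene carbon to the aldehyde carbon, and C6-O5 joins the ketene carbonyl carbon to the aldehyde oxygen. C2-C6 drops to a single bond, and C8-O5 drops to a single bond. The ring closes through C2, C6, O5 and C8. The varied group stands directly on C2, an atom whose bonds change, on both sides of the arrow. On the left-hand side C2 is the end carbon of the ketene, doubly bonded to C6; on the right-hand side C2 is the ring carbon between C6 and C8, with the varied group still on it.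

The structures of reactants and products were optimised once, in the gas phase, and both media use them; reaction energies are ranked with their signs, the more negative being the lower, and not ranked at 1.0 kcal/mol or less apart; the reaction energies compared are electronic ones, from the single level B3LYP-D3(BJ)/def2-SVP; either member's reaction energy is a difference between the separate, relaxed molecules of the two sides: right-hand side less left-hand side. For the reaction energy in the gas phase the calculation returns -36.8 kcal/mol for the chloro member and -44.6 kcal/mol for the fluoro member; the fluoro member's reaction energy is the lower of the two, by 7.8 kcal/mol. In a conductor-like polarizable continuum model of toluene the chloro member shows a reaction energy of -37.5 kcal/mol, the fluoro member one of -45.1 kcal/mol, so that the fluoro member lies 7.6 kcal/mol lower. On paper, the fluoro member's reaction forwards and the chloro member's backwards add up to an exchange, whose energy is the fluoro member's reaction energy less the chloro member's. The step from the gas phase to the conductor-like model of toluene changes the reaction energy of the chloro member by -0.7 kcal/mol and that of the fluoro member by -0.5 kcal/mol; the difference between the two changes by 0.2 kcal/mol, from -7.8 kcal/mol to -7.6 kcal/mol. Within the class (461 counted pairs from 357 reactions), by size, reaction energies shift by 0.2 kcal/mol in the median and differences change by 0.2 kcal/mol; eight in ten differences change by no more than 0.4 kcal/mol; for the 393 pairs that can be ranked in the gas phase, the ranking in the conductor-like model of toluene is the same in 387, reversed in none and too close to call in 6; this pair was itself counted. On a further pair from this class, no correction is applied: the difference in the gas phase is taken over in the conductor-like model of toluene, and eight times out of ten that misses by 0.4 kcal/mol or less; in 387 of the 393 ranked pairs the lower member stays the same; in this class one reaction energy alone shifts no more than a difference changes: 0.2 kcal/mol against 0.2 kcal/mol in the median; the 0.4 kcal/mol reflects how the differences scatter, not how accurate the continuum model is. Held against that rule, this pair's difference changes by 0.2 kcal/mol, within the rule's 0.4 kcal/mol; the ranking is the same both times: the fluoro member lies lower in the gas phase and in the conductor-like model of toluene.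

How often such an estimate holds was counted on some computed cases of the class; for further cases it may hold less often.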